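Take nothing on trust, and begin with what is drawn. At the reactant end of the path stand two separate molecules, and the drawing is all there is to go on: `FC(F)[C:9]#[N+:8][S-:2].C/[CH:4]=[N:6]/c1ccccc1>>C[C@H:4]1[C:9](C(F)F)=[N:8][S:2][N:6]1c1ccccc1`. The step drawn here, read from left to right, is a 1,3-dipolar cycloaddition of a nitrile sulfide to an imine. This way round is computed here as a rival to the other one; whether partners of these two kinds take it in an experiment is not said here.

Read the left side atom by atom. In `FC(F)[C:9]#[N+:8][S-:2]` the carbon C9 carries the difluoromethyl group and is joined by a triple bond to N8, which bears the formal positive charge. N8 in turn holds S2, which bears the formal negative charge. In `C/[CH:4]=[N:6]/c1ccccc1` the carbon C4 carries a methyl group and a hydrogen and is joined by a double bond to N6, and N6 carries the phenyl ring. No bond joins the two molecules at this end.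

Now the right side, atom by atom as well. The drawn product `C[C@H:4]1[C:9](C(F)F)=[N:8][S:2][N:6]1c1ccccc1` has a five-membered ring. Two bonds form: C9-C4 and S2-N6. S2 stands between N8 and N6 there, and C4 stands between C9 and N6. C4-N6 drops to a single bond, and C9-N8 is drawn as a double bond on this side.

The drawing stops there, and every further claim needs a number behind it. A word on terms comes next. Barriers are counted from the complex of the two partners; unless something else is named they are given in electronic energy, in the gas phase, at B3LYP-D3(BJ)/def2-SVP. Likewise, bond orders are Wiberg bond orders in the IAO basis and charges are IAO charges.

Where does the transition state lie? The transition state lies at 27% of the stretch of the path in which the bonds change. What do C9-C4 and S2-N6 look like at that spot? 27% into the stretch of the path in which the bonds change, the electronic energy at B3LYP-D3(BJ)/def2-SVP in the gas phase stands at 13.1 kcal/mol above the complex of the two partners; C9-C4 is 2.08 Å long (bond order 0.36), S2-N6 is 2.79 Å long (0.21). How high is this barrier, and does one level of theory suffice to say so? The calculation gives a 13.1 kcal/mol barrier in electronic energy above the complex of the two partners at B3LYP-D3(BJ)/def2-SVP in the gas phase. Beside it stands an 18.4 kcal/mol barrier in electronic energy above the complex of the two partners at ωB97M-V/def2-TZVP//B3LYP-D3(BJ)/def2-SVP in the gas phase.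

Is the place on the path a fair measure of how far the bond changes have come? Judged by how far the bond changes have come at the transition state, 30% on average (under 40% early, over 60% late), the transition state is early; the per cent of the stretch says where it lies on the way, which is another measure. Do the two new bonds change together, or one after the other? Along the path S2-N6 lags behind C9-C4. At which point is each of them midway? C9-C4 is half changed at 32% of the stretch of the path in which the bonds change, and S2-N6 is half changed at 53% of that stretch. The path runs in one stage.

Now S2 and N6, the pair that shuts the ring. How long is S2-N6 at the close of the stretch, and what is its bond order? 100% into the stretch of the path in which the bonds change, the electronic energy at B3LYP-D3(BJ)/def2-SVP in the gas phase stands at 20.2 kcal/mol below the complex of the two partners; C9-C4 is 1.53 Å long (bond order 0.96), S2-N6 is 1.96 Å long (0.83). Careful: the point at 100% of that stretch is not the path's end: its energy stands 5.5 kcal/mol above the minimum at the product end of the path. The path closes with a -25.7 kcal/mol reaction energy in electronic energy between the minima at the two ends of the path at B3LYP-D3(BJ)/def2-SVP in the gas phase. On the same geometries the more reliable ωB97M-V/def2-TZVP gives this step a reaction energy of -37.2 kcal/mol.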